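`COC(=O)[N+:8](=[O:5])[O-:4].CO[CH:6]=[CH2:3]`

On N8 of `COC(=O)[N+:8](=[O:5])[O-:4]` sit three groups: O5, drawn with a double bond; O4, drawn with a single bond and a formal negative charge; and the carbonyl carbon of a methyl ester group. N8 itself carries the formal positive charge. In `CO[CH:6]=[CH2:3]` the reacting atoms are the two ends of a carbon-carbon double bond. C6 bears one hydrogen and a methoxy group, attached through its oxygen, and C3 is a methylene end.

The drawn product `COC(=O)[N:8]1[O:5][CH2:3][C@H:6](OC)[O:4]1` joins the two molecules. O5 is bonded to C3, O4 is bonded to C6, and both oxygens remain on N8, so a five-membered ring closes, running through N8, O5, C3, C6 and O4. The ester group stays on N8 and the methoxy group stays on C6, which is drawn as a stereocentre in the product. The formal charges of N8 and O4 are absent from the drawn product.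

Read as bond changes, the drawing gives the following. Two bonds form, O5-C3 and O4-C6. O5-N8 drops to a single bond, and C3-C6 drops to a single bond.

The drawing leaves several questions open. Where on the path does the transition state lie? How high is the barrier? Do the two new bonds change together or one after the other? What energy is reached toward the product end?

The discussion concerns this one step and its one transition state, and it stays with energies, distances and bond orders from the calculation. Throughout, bond orders are Wiberg bond orders in the IAO basis and charges are IAO charges. Likewise, unless something else is named, an energy here is an electronic energy at B3LYP-D3(BJ)/def2-SVP in the gas phase, and a barrier is counted from the complex of the two partners.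

The path is now followed from the reactant end. What there is to look at in the molecule is the distance from O5 to C3 and the distance from O4 to C6. Each comes with its bond order.

50% into the stretch of the path in which the bonds change, the electronic energy at B3LYP-D3(BJ)/def2-SVP in the gas phase stands at 20.9 kcal/mol above the complex of the two partners; O5-C3 is 1.95 Å long (bond order 0.43), O4-C6 is 2.11 Å long (0.31).

The next matter is the place of the transition state on this path. The transition state lies at 53% of the stretch of the path in which the bonds change, and judged by how far the bond changes have come, the transition state is central. At this structure the reacting atoms form a ring of five atoms, and its shape is endo.

The energy of this structure defines the barrier of the step. The climb comes out as a barrier of 21.2 kcal/mol in electronic energy above the complex of the two partners at B3LYP-D3(BJ)/def2-SVP in the gas phase. Beside it stands a barrier of 25.4 kcal/mol in electronic energy above the complex of the two partners at ωB97M-V/def2-TZVP//B3LYP-D3(BJ)/def2-SVP in the gas phase.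

Then comes the question of how the two new bonds relate to each other. Along the path the bonds change in one stage. Each new bond also has its own place on the path. O5-C3 is half changed at 52% of the stretch of the path in which the bonds change, and O4-C6 is half changed at 62% of that stretch.

The remaining place to look is the product end of the stretch, at the same two distances from O5 to C3 and from O4 to C6, with their bond orders beside them. 98% into the stretch of the path in which the bonds change, the electronic energy at B3LYP-D3(BJ)/def2-SVP in the gas phase stands at 6.8 kcal/mol below the complex of the two partners; O5-C3 is 1.46 Å long (bond order 0.93), O4-C6 is 1.58 Å long (0.82).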